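`N#C/[CH:9]=[CH:6]\[CH:2]=[CH2:3].O=C/[CH:8]=[CH:4]/Cl`

Start with what hangs on the reacting carbons. All four reactions share one partner, `O=C/[CH:8]=[CH:4]/Cl`, whose alkene carbons are C8, carrying the aldehyde group, and C4, carrying chlorine. The other partner is a diene with four carbons in a row: C3, C2, C6 and C9. C3 is a plain methylene end, and C9, at the other end, carries the group that varies. That diene is `C=C/C=C\C#N` in the cyano member, `C=C/C=C\Cl` in the chloro member, `C=C/C=C\OC` in the methoxy member and `C=C/C=C\OC(C)=O` in the acetoxy member.

Written out with its labels, the cyano member runs `N#C/[CH:9]=[CH:6]\[CH:2]=[CH2:3].O=C/[CH:8]=[CH:4]/Cl>>N#C[C@@H:9]1[CH:6]=[CH:2][CH2:3][C@@H:8](C=O)[C@@H:4]1Cl`. In every member two bonds form, C3-C8 and C9-C4, and the reacting atoms make a ring of six atoms at the transition state. C2-C6 rises to a double bond, while C3-C2, C6-C9 and C8-C4 drop to a single bond. The varied group sits directly on a carbon that takes up a new bond, and the atom at the other end of that bond is C4, which holds the chlorine.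

As drawn, the members fall into three groups by the atom joined to C9: oxygen in the methoxy and acetoxy members, chlorine in the chloro member, carbon in the cyano member. The methoxy and acetoxy members share that oxygen and differ in what stands beyond it.

How high is the climb in each member, and which other quantity changes along with it? For the energies, the level is ωB97M-V/def2-TZVP//B3LYP-D3(BJ)/def2-SVP in the gas phase and the energies are given in electronic energy, unless something else is named; a barrier is counted from the separated molecules. Each member's transition state is the endo one; the exo paths are not compared here. Set the cyano and chloro members side by side, and the barrier in electronic energy above the separated molecules at ωB97M-V/def2-TZVP//B3LYP-D3(BJ)/def2-SVP in the gas phase for the cyano member, 23.5 kcal/mol, is lower than that for the chloro member, 25.9 kcal/mol. The two members with oxygen on C9 come next: the barrier in electronic energy above the separated molecules at ωB97M-V/def2-TZVP//B3LYP-D3(BJ)/def2-SVP in the gas phase for the methoxy member, 23.0 kcal/mol, and that for the acetoxy member, 22.4 kcal/mol, are about the same. Across the four members there is a range of 3.5 kcal/mol between the lowest and the highest value of the barrier in electronic energy above the separated molecules at ωB97M-V/def2-TZVP//B3LYP-D3(BJ)/def2-SVP in the gas phase in the series.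

Now the reaction energies, for the same four: in rising order of the reaction energy in electronic energy between the separate, relaxed molecules of the two sides at ωB97M-V/def2-TZVP//B3LYP-D3(BJ)/def2-SVP in the gas phase: the acetoxy member, -45.1 kcal/mol, and the chloro member, -44.9 kcal/mol, about the same; the methoxy member, -42.9 kcal/mol; the cyano member, -41.6 kcal/mol.

Does the reaction energy go along with the barrier here?

Among the four members, in two of the three pairs that differ in both, the lower barrier in electronic energy above the separated molecules at ωB97M-V/def2-TZVP//B3LYP-D3(BJ)/def2-SVP in the gas phase goes with the higher reaction energy between the separate, relaxed molecules of the two sides, in the other one with the lower: the two do not go one way together; in one further pair the barrier differs though the reaction energy does not.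

The next place to look is the transition state itself, at the lengths of the two new bonds. Take C9-C4, the new bond on the carbon with the varied group: in rising order of the length of C9-C4 at the transition state: the chloro member, 2.15 Å, and the acetoxy member, 2.16 Å, and the methoxy member, 2.16 Å, about the same; the cyano member, 2.24 Å. At the methylene end, the optimised structures have C3-C8 at 2.40 Å at the transition state of the chloro member and C3-C8 at 2.32 Å at the transition state of the acetoxy member. The remaining two structures have C3-C8 at 2.29 Å at the transition state of the methoxy member and C3-C8 at 2.27 Å at the transition state of the cyano member.

Length is one way to watch a forming bond, and bond order is another. For that second measure, by bond order is meant the Wiberg bond order in the IAO basis, at B3LYP-D3(BJ)/def2-SVP. Where on the way from the separate molecules to the ring do these structures stand? In the calculation, the transition state is early in all four members. Bond by bond, C3-C8 stands at 29% of its change in bond order at the transition state of the chloro member and C9-C4 stands at 42% of its change in bond order. Among the members with oxygen on C9, C3-C8 stands at 35% of its change in bond order at the transition state of the methoxy member and C9-C4 stands at 42% of its change in bond order. Beside it, C3-C8 stands at 33% of its change in bond order at the transition state of the acetoxy member and C9-C4 stands at 42% of its change in bond order. Then the cyano member: C3-C8 stands at 35% of its change in bond order at the transition state of the cyano member and C9-C4 stands at 37% of its change in bond order. At the transition state of the cyano member, C9-C4 and C3-C8 are about equally far along.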